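The question is which bonds change in `C[C:2]1=[CH:1][CH2:4][C:6](Cc2ccccc2)=[CH:9][CH2:10]1>>C[c:2]1[cH:1][cH:4][c:6](Cc2ccccc2)[cH:9][cH:10]1.[H][H]`, and what barrier the calculation gives for this step. As drawn, from left to right, this step is a loss of dihydrogen from a cyclohexa-1,4-diene to an arene. The bonds to be made and broken are these: H4-H10 forms, while H4-C4 and C10-H10 break. In the diene H4 is bonded to C4 and H10 to C10, and the two hydrogens leave the six-membered ring as dihydrogen. C4 and C10 are the two methylene carbons of that ring, each bearing two hydrogens in the reactant. C4 has C1 and C6 as ring neighbours, and C10 has C9 and C2. The drawn double bonds of the diene are C1-C2 and C9-C6. C2 carries a methyl group, C6 carries a benzyl group, and C1 and C9 each carry one hydrogen. On the way to the arene, C4-C1, C4-C6, C2-C10 and C10-C9 gain double-bond character, and C1-C2 and C9-C6 lose part of theirs. The structures are the gas-phase ones throughout, and a solvent model is laid on them in single-point calculations; each barrier stands above the reactant at its lowest located minimum; every barrier here is an electronic energy at B3LYP-D3(BJ)/def2-SVP. This step has a barrier of 46.7 kcal/mol in a conductor-like polarizable continuum model of acetonitrile and one of 46.9 kcal/mol in the SMD (solvation model based on density) continuum model of acetonitrile, and the shift is +0.2 kcal/mol. Across the 117 steps counted in this class, the shift of the barrier has +0.3 kcal/mol as its median and +0.2 kcal/mol to +0.3 kcal/mol as the span of eight in ten; this step, itself counted, lies at the lower edge of that span. As for a further step of this class, the barrier in the conductor-like model of acetonitrile plus 0.3 kcal/mol serves as the estimate of the one in the SMD model of acetonitrile; the margin that goes with the estimate is 0.1 kcal/mol (so far does the span reach from its median); the margin is on the shift alone, not on how true either model is. This step's barrier by the rule is 46.7 kcal/mol plus 0.3 kcal/mol, which is 47.0 kcal/mol; in the SMD model of acetonitrile the calculation finds 46.9 kcal/mol, and that leaves 0.1 kcal/mol, inside the margin; had nothing been added, 0.2 kcal/mol would lie between the two.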